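`[cH:11]1[cH:9][n:6][n:10][cH:3][n:4]1.CS[C:7](C)=[CH2:8]`

Each of C3 and C9 carries one hydrogen, C8 is a methylene end, and C7 bears a methylthio group and a methyl group in the reaction as drawn: `[cH:11]1[cH:9][n:6][n:10][cH:3][n:4]1.CS[C:7](C)=[CH2:8]>>CS[C@:7]1(C)[C@H:9]2[CH:11]=[N:4][C@H:3]([N:10]=[N:6]2)[CH2:8]1`. As drawn, from left to right, this step is a Diels-Alder reaction of an azine with an alkene.

The azine `[cH:11]1[cH:9][n:6][n:10][cH:3][n:4]1` is a six-membered ring of three carbon and three nitrogen atoms, running C11, C9, N6, N10, C3, N4 and back to C11. N6 and N10 are bonded to each other, and N4 stands between C3 and C11. The reacting carbons C3 and C9 stand opposite each other in the ring. C3 has N10 and N4 as its two ring neighbours; C9 has N6 and C11. C11 carries a hydrogen as well. The alkene `[CH2:8]=[C:7](C)SC` holds one carbon-carbon double bond, C7-C8. Its sulfur is attached directly to C7 and bears a methyl group of its own, and C8 carries two hydrogens and no other substituent.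

Two bonds form: C9-C7 joins the ring carbon next to N6 to the substituted alkene carbon, and C3-C8 joins the ring carbon between N4 and N10 to the methylene end. C7-C8 drops to a single bond. Within the azine, C9-N6, N10-C3, C11-C9 and C3-N4 each drop to a single bond, while N6-N10 and C11-N4 each rise to a double bond. The product `CS[C@@:7]1(C)[CH2:8][C@@H:3]2[N:4]=[CH:11][C@H:9]1[N:6]=[N:10]2` is a bicyclic compound with C3 and C9 as bridgeheads, each bearing its hydrogen, linked by three two-atom bridges: the azo unit N6-N10, the imine unit C11-N4 and the saturated C7-C8 unit, in which C7 keeps its methylthio and methyl groups.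

Counted from the separated molecules; in this class two molecules meet at the saddle point; all at B3LYP-D3(BJ)/def2-SVP in the gas phase, the geometries and harmonic frequencies too. The energy that vibrations keep at absolute zero, the zero-point energy, differs between starting point and saddle point: that difference is added. In electronic energy 17.3 kcal/mol, with zero-point energy 18.9 kcal/mol: this reaction's correction comes to +1.6 kcal/mol. In the 223 reactions counted for this class the median correction is +1.8 kcal/mol, four in five from +1.5 kcal/mol to +2.1 kcal/mol. For a further reaction of the class: its electronic barrier plus 1.8 kcal/mol, margin 0.3 kcal/mol: enough in at least four of five counted reactions. Here: 17.3 kcal/mol plus 1.8 kcal/mol makes 19.1 kcal/mol, against 18.9 kcal/mol computed: 0.2 kcal/mol apart, inside the margin.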